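What did the forecaster have in hand? It had the drawn structures, the bonds that change, the method and the questions. It had no energy, no length and no bond order. The reactant is `CN(C)C(=O)[CH:9]1[CH2:3][C:4](=O)[CH2:8]1`, a four-membered ring that carries a ketone at C4 and a dimethylamide group on C9. The drawing says that C3-C9 breaks and that C8-C4 breaks. C3 and C4 leave as `C=C=O`, and C9 and C8 stay with the amide in `C=CC(=O)N(C)C`.

From the structures the forecaster reasoned that cutting two ring bonds in one event would demand heavy distortion, so that the climb should be costly. It expected the two cleavages to run unevenly. The forecaster argued that opening C3-C9 would leave developing character on C9 next to the amide carbonyl group and on C3 next to the ring ketone, and that both centres would be stabilized. Opening C8-C4 would, in the forecaster's view, leave a plain primary centre at C8 and an acyl centre at C4. It therefore expected C3-C9 to be the much longer contact at the saddle point, while C8-C4 should be stretched to a smaller degree. The forecaster thought that conjugation of the amide with the growing double bond would take something off the barrier. With one bond advanced and the other still holding the ring, the forecaster judged that the saddle point would lie midway between the two ends.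

What has to be known to begin with? The geometry. How long is the bond next to the amide? The optimised structures have C3-C9 measuring 1.57 Å at the reactant end of the path and C3-C9 measuring 2.57 Å at the transition state. On this distance, the forecast of 2.25 Å for C3-C9 came out 0.32 Å too short. And the bond to the ketone carbon? Here the path starts with C8-C4 measuring 1.53 Å at the reactant end of the path and reaches C8-C4 measuring 1.74 Å at the transition state. The forecast of 1.85 Å for C8-C4 came out 0.11 Å too long, which counts as a hit.

Lengths alone do not say how much bonding is left, and that calls for a definition: the bond orders are of Wiberg's kind, in the IAO basis and the charges are IAO charges, at B3LYP-D3(BJ)/def2-SVP. By that count the saddle point shows C3-C9 with a bond order of 0.28 at the transition state and C8-C4 with a bond order of 0.62. How far along is each bond? In the calculation C3-C9 has covered 71% of the way to its product bond order, and C8-C4 has covered 37% of the way to its product bond order. For the pair, the two breaking bonds have made 54% of their change in bond order on average. Concerning the place of the saddle point along the path, the blind forecast that the transition state would be central holds: the transition state is central.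

What remains is the height, and a height needs a convention: barriers are counted from the minimum at the reactant end of the path; unless something else is named they are given in electronic energy, in the gas phase, at M06-2X/def2-TZVP//B3LYP-D3(BJ)/def2-SVP. The computed climb comes out as a 53.8 kcal/mol barrier in electronic energy above the minimum at the reactant end of the path at M06-2X/def2-TZVP//B3LYP-D3(BJ)/def2-SVP in the gas phase. Against that figure, the blind forecast of 48.0 kcal/mol for the barrier in electronic energy above the minimum at the reactant end of the path at M06-2X/def2-TZVP//B3LYP-D3(BJ)/def2-SVP in the gas phase came out 5.8 kcal/mol too low.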